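How high is the barrier for `C[N+:2](C)([CH2:3][CH3:9])[CH-:8]c1ccc(F)cc1>>[CH2:9]=[CH2:3].C[N:2](C)[CH2:8]c1ccc(F)cc1`, and which bonds change on the way?

H9-C8 has to form, while H9-C9 and C3-N2 have to break. As drawn, from left to right, this step is an alpha',beta elimination of a free ammonium ylide over five centres, the ylide carbon taking the beta hydrogen, giving an alkene and a tertiary amine. The starting molecule, `[CH3:9][CH2:3][N+:2](C)(C)[CH-:8]c1ccc(F)cc1`, is one species with both charges drawn in it: N2 carries the formal positive charge and C8, bonded directly to N2, carries the formal negative charge. Beyond C8, N2 bears two methyl groups and an ethyl group, whose methylene carbon C3 is the one on nitrogen and whose methyl carbon C9 holds H9 among its three hydrogens. C8 bears one hydrogen and a benzene ring with fluorine para to it. C9-C3 rises to a double bond, giving ethene, `[CH2:9]=[CH2:3]`, in which C3 and C9 each bear two hydrogens. In the second product, `C[N:2](C)[CH2:8]c1ccc(F)cc1`, N2 is neutral and C8 is a methylene carbon holding the former H9.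

In the steps of this class one molecule passes through the saddle point; either barrier is a height above the reactant at its lowest located minimum; energies, harmonic frequencies and geometries are from B3LYP-D3(BJ)/def2-SVP, gas phase. The energy that vibrations keep at absolute zero, the zero-point energy, differs between starting point and saddle point: that difference is added to the electronic barrier. This step has an electronic barrier of 7.5 kcal/mol; with zero-point energy it stands at 4.2 kcal/mol: a correction of -3.3 kcal/mol. The class is counted over 35 steps: their median correction is -3.2 kcal/mol, and four in five of them fall between -4.0 kcal/mol and -1.6 kcal/mol; the step told here lies inside that range. The class's lesson for a further step: electronic barrier less 3.2 kcal/mol for the barrier with zero-point energy; a margin of 1.6 kcal/mol covered at least four in five counted steps. What the median correction gives here, 4.3 kcal/mol, misses the computed 4.2 kcal/mol by 0.1 kcal/mol: inside the margin. This step's electronic barrier is better taken from ωB97M-V/def2-TZVP, which on the same geometries gives 17.4 kcal/mol.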